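Student: How high is the barrier for this loss of carbon dioxide, and how far does the answer depend on the level chosen?

Tutor: Look at the drawn lactone `O=C(C(F)(F)F)[C@H:1]1[CH:6]=[CH:3][CH2:2][C:4](=O)[O:5]1` to begin with. It is a six-membered ring. C1 carries the trifluoroacetyl group and is bonded to the ring oxygen O5. O5 is bonded to the carbonyl carbon C4, and C4 to the methylene carbon C2. In this step C1-O5 breaks and C2-C4 breaks. C2-C3 rises to a double bond, C6-C1 rises to a double bond, C4-O5 rises to a double bond, and C3-C6 drops to a single bond. What leaves is `O=C=O`, and what remains is the dienone `C=C/C=C/C(=O)C(F)(F)F`. At the saddle point, the carbonyl of the trifluoroacetyl group is s-cis to the forming C6-C1 double bond.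

From the structures alone, the forecaster reasoned that the ketone next to C1 should help the bond to oxygen lengthen and should ease the climb somewhat. It thought that breaking two sigma bonds in one step would still be costly. For the reaction energy, the forecaster expected the lost sigma bonds to be roughly repaid by the new pi bonds. It expected the extended conjugation of the dienone to tip the balance slightly toward the products.

Now we need a convention: energies are given in electronic energy at ωB97M-V/def2-TZVP//B3LYP-D3(BJ)/def2-SVP in the gas phase, unless something else is named, and a barrier is counted from the reactant at its lowest located minimum. For the height of the saddle point, the blind forecast of 34.0 kcal/mol for the barrier in electronic energy above the reactant at its lowest located minimum at ωB97M-V/def2-TZVP//B3LYP-D3(BJ)/def2-SVP in the gas phase was 13.1 kcal/mol too low. As for the balance between the two sides, the blind forecast of -4.0 kcal/mol for the reaction energy in electronic energy between the separate, relaxed molecules of the two sides at ωB97M-V/def2-TZVP//B3LYP-D3(BJ)/def2-SVP in the gas phase was 0.5 kcal/mol too high, which counts as a hit.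

Your second question concerns one saddle point quoted in several ways. Keeping the structures fixed, on the geometries optimised at B3LYP-D3(BJ)/def2-SVP, the saddle point's and those of the minima on both sides, the barrier in electronic energy above the reactant at its lowest located minimum in the gas phase comes to 40.0 kcal/mol at B3LYP-D3(BJ)/def2-SVP, 38.4 kcal/mol at B3LYP/6-31G(d), 37.3 kcal/mol at B3LYP-D3(BJ)/def2-TZVP, 44.8 kcal/mol at ωB97X-D/6-311+G(d,p) and 47.1 kcal/mol at ωB97M-V/def2-TZVP. The shifts come one by one. To begin, going from B3LYP-D3(BJ)/def2-SVP to B3LYP/6-31G(d)//B3LYP-D3(BJ)/def2-SVP, in electronic energy in the gas phase, lowers the barrier, counted from the reactant at its lowest located minimum, by 1.6 kcal/mol. Next, going from B3LYP-D3(BJ)/def2-SVP to B3LYP-D3(BJ)/def2-TZVP//B3LYP-D3(BJ)/def2-SVP, in electronic energy in the gas phase, lowers the barrier, counted from the reactant at its lowest located minimum, by 2.7 kcal/mol. Finally, going from B3LYP-D3(BJ)/def2-SVP to ωB97X-D/6-311+G(d,p)//B3LYP-D3(BJ)/def2-SVP, in electronic energy in the gas phase, raises the barrier, counted from the reactant at its lowest located minimum, by 4.8 kcal/mol.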